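`C/[CH:9]=[CH:1]/[CH:6]=[CH2:7].C/[N:4]=[CH:5]/c1ccoc1`

C9 of the diene carries a methyl group, whereas C7 is an unsubstituted methylene end; C1 and C6 lie between them. In the other reactant, N4 carries a methyl group, and C5 carries a hydrogen and a furan ring. The step as drawn is `C/[CH:9]=[CH:1]/[CH:6]=[CH2:7].C/[N:4]=[CH:5]/c1ccoc1>>C[C@@H:9]1[CH:1]=[CH:6][CH2:7][N:4](C)[C@@H:5]1c1ccoc1`. The step drawn here, read from left to right, is a hetero-Diels-Alder reaction of a diene with a heterodienophile. Reading the two sides, C9-C5 and C7-N4 form, and the product ring consists of C9, C1, C6, C7, N4 and C5, six atoms in all. C1-C6 rises to a double bond. C9-C1, C6-C7 and C5-N4 each drop to a single bond. The methyl-bearing carbon and the furan-bearing carbon stand next to each other in the product ring.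

The saddle point and the minima on both sides were optimised at B3LYP-D3(BJ)/def2-SVP. At the saddle point, the reacting atoms form a ring of six atoms, and its shape is endo. Two further levels enter as single points on these geometries. How high is the barrier to this saddle point, and what does each of the other levels give for it? What follows is electronic energy at B3LYP-D3(BJ)/def2-SVP in the gas phase, with each barrier counted from the separated molecules, wherever nothing else is named. The calculation gives the step a barrier of 18.7 kcal/mol at B3LYP-D3(BJ)/def2-SVP in the gas phase, in electronic energy, above the separated molecules. Single-point energies then yield a barrier of 23.4 kcal/mol at M06-2X/6-311+G(d,p)//B3LYP-D3(BJ)/def2-SVP in the gas phase, in electronic energy, above the separated molecules. For the remaining level, the result is a barrier of 22.0 kcal/mol at ωB97X-D/def2-SVP//B3LYP-D3(BJ)/def2-SVP in the gas phase, in electronic energy, above the separated molecules.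

Now the reaction energies, taken in the same order. The step from the diene and its partner to the ring comes out with a -26.8 kcal/mol reaction energy at B3LYP-D3(BJ)/def2-SVP in the gas phase, in electronic energy, between the separate, relaxed molecules of the two sides. Next comes a -29.8 kcal/mol reaction energy at M06-2X/6-311+G(d,p)//B3LYP-D3(BJ)/def2-SVP in the gas phase, in electronic energy, between the separate, relaxed molecules of the two sides. The remaining single-point energies yield a -35.2 kcal/mol reaction energy at ωB97X-D/def2-SVP//B3LYP-D3(BJ)/def2-SVP in the gas phase, in electronic energy, between the separate, relaxed molecules of the two sides.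

What separates the barriers of this one saddle point, level by level? With B3LYP-D3(BJ)/def2-SVP as the reference, M06-2X/6-311+G(d,p)//B3LYP-D3(BJ)/def2-SVP gives a barrier, counted from the separated molecules, that is 4.7 kcal/mol higher, in electronic energy in the gas phase. Turning to the other single-point level, with B3LYP-D3(BJ)/def2-SVP as the reference, ωB97X-D/def2-SVP//B3LYP-D3(BJ)/def2-SVP gives a barrier, counted from the separated molecules, that is 3.3 kcal/mol higher, in electronic energy in the gas phase.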